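Question: for the rearrangement `C=[C:3](C)[N:8](C)/[C:9](N)=[CH:7]/O>>C=[C:3](C)[C@@H:7](O)/[C:9](N)=[N:8]\C`, which bonds change, what does the transition state look like, and how high is the barrier?

Begin with the groups on the reacting atoms, as drawn in the reactant `C=[C:3](C)[N:8](C)/[C:9](N)=[CH:7]/O`. C3 is the inner carbon of an isopropenyl group: it carries a methyl group and a double bond to a terminal methylene, and its third bond goes to N8. N8 bears a methyl group and is bonded to C9. C9 carries an amino group and a double bond to C7. C7 has one hydrogen and a hydroxyl group. In the product `C=[C:3](C)[C@@H:7](O)/[C:9](N)=[N:8]\C` the isopropenyl group stands on C7, and N8 keeps its methyl group.

Setting the two drawings side by side gives the list of changes. C3-N8 breaks. C7-C3 forms. C7-C9 drops to a single bond. C9-N8 rises to a double bond. The four atoms C3, N8, C9 and C7 make up a ring of four at the transition state, and the product side is one molecule.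

What would one expect from the structures alone? The forecaster reasoned that a shift of an alkenyl group over such a small ring should meet an unfavourable orbital symmetry, so the barrier should be high for a thermal rearrangement. The forecaster pictured a charge-separated transition state. It reasoned that the amino group on C9 and the methyl group on N8 would both support positive character on the fragment that C3 leaves, so the breaking bond should be the further advanced of the two. The forecaster thought that a vinylic carbon would carry either charge poorly, so that full dissociation was not expected and both partial bonds should stay moderately long.

Now the geometry. The saddle point of the calculation shows lengths of 1.58 Å for C3-N8 and 1.83 Å for C7-C3 at the transition state. On the breaking bond: the forecast of 2.05 Å for C3-N8 came out 0.47 Å too long. On the forming bond: the forecast of 2.20 Å for C7-C3 came out 0.37 Å too long.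

How far has each bond come? A word on the measure is needed here: the bond orders are of Wiberg's kind, in the IAO basis and the charges are IAO charges, at B3LYP-D3(BJ)/def2-SVP on the data set's geometries. The calculation gives a bond order of 0.76 for C3-N8 at the transition state and a bond order of 0.63 for C7-C3. On the share of change: C3-N8 has made 32% of its change in bond order, and C7-C3 has made 63% of its change in bond order. On the two changing bonds: the blind forecast that C3-N8 would be further along than C7-C3 at the transition state does not hold: at the transition state, C7-C3 is further along than C3-N8. The other two ring bonds show a bond order of 1.06 for C7-C9 at the transition state and a bond order of 1.45 for C9-N8. As to how the charge is spread over the migrating carbon and its two partners, the calculation gives a charge of 0.14 e on C3, a charge of -0.04 e on C7 and a charge of -0.13 e on N8. Does the saddle point look like one side or the other? By the mean of the two bonds, the two forming and breaking bonds have made 48% of their change in bond order on average, and the transition state is central.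

Last, the energies, with their convention: barriers are counted from the reactant as the data set optimised it on its own; unless something else is named they are given in electronic energy, in the gas phase, at B3LYP-D3/TZVP. The energies are the RGD1 data set's own, at B3LYP-D3/TZVP; the set assigned the saddle point to this reaction with a trained classifier and reports no path followed from it at a DFT level; bond orders and charges are ours, at B3LYP-D3(BJ)/def2-SVP on the data set's geometries. The data set lists this step in the opposite direction: the side told here as the reactant is the one that it lists as the product, and the barrier told here is counted from the data set's own energies of the saddle point and of that side. The calculation gives a barrier in electronic energy at B3LYP-D3/TZVP in the gas phase (above the reactant as the data set optimised it on its own) that comes to 53.3 kcal/mol. On the height of the barrier: the blind forecast of 38.0 kcal/mol for the barrier in electronic energy at B3LYP-D3/TZVP in the gas phase (above the reactant as the data set optimised it on its own) came out 15.3 kcal/mol too low. For the two sides the calculation gives a reaction energy of -17.7 kcal/mol in electronic energy at B3LYP-D3/TZVP in the gas phase (between the molecules of the two sides, each as the data set optimised it on its own). For the way back the calculation gives a 71.0 kcal/mol reverse barrier in electronic energy at B3LYP-D3/TZVP in the gas phase (above the product as the data set optimised it on its own).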